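The trifluoromethyl member is drawn as `O=[S:6]1(=O)[CH2:8][CH:1]=[C:5](C(F)(F)F)[CH2:7]1>>O=[S:6]=O.FC(F)(F)[C:5]([CH:1]=[CH2:8])=[CH2:7]`, and the hydrogen member as `O=[S:6]1(=O)[CH2:8][CH:1]=[CH:5][CH2:7]1>>O=[S:6]=O.[CH2:8]=[CH:1][CH:5]=[CH2:7]`. The two reactions drawn here belong to one class: read from left to right, each is a cheletropic loss of sulfur dioxide from a 3-sulfolene to a diene.

Both members share one skeleton: a five-membered ring of one sulfur atom and four carbon atoms, with two oxygen atoms on the sulfur and one carbon-carbon double bond in the ring. By the labels of the drawing, S6 is bonded to the methylene carbons C8 and C7, C8 is bonded to C1, C7 is bonded to C5, and C1 and C5 share the double bond. Two bonds break, C8-S6 and C7-S6, and no bond forms between atoms that were unbonded. In the same step C8-C1 rises to a double bond, C5-C7 rises to a double bond, and C1-C5 drops to a single bond. S6 departs with its two oxygen atoms as sulfur dioxide, a product of both members. The members differ at C5 alone: the hydrogen member bears a hydrogen atom there, and the trifluoromethyl member bears the trifluoromethyl group. That group stands directly on C5, an end of C1-C5 and of C5-C7, and next to C7, whose bond to S6 breaks. C5 itself has no bond to sulfur. The other product is a diene with the carbon chain C8, C1, C5, C7: butadiene for the hydrogen member, and for the trifluoromethyl member the diene with the group on the inner carbon C5.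

A barrier means, for both members, the height above the reactant at its lowest located minimum; every barrier below is an electronic energy at B3LYP-D3(BJ)/def2-SVP; both media use one set of geometries, optimised in the gas phase; two barriers that lie 1.0 kcal/mol or less apart count as too close to call. In the gas phase the calculation gives 20.6 kcal/mol for the trifluoromethyl member and 19.3 kcal/mol for the hydrogen member: the hydrogen member has the lower barrier, by 1.3 kcal/mol. In a conductor-like polarizable continuum model of acetonitrile the barrier is 22.2 kcal/mol for the trifluoromethyl member and 21.0 kcal/mol for the hydrogen member; the gap is 1.2 kcal/mol, and the lower barrier is the hydrogen member's. With the change of medium the trifluoromethyl member's barrier moves by +1.6 kcal/mol and the hydrogen member's by +1.7 kcal/mol; the gap, the hydrogen member's barrier less the trifluoromethyl member's, goes from -1.3 kcal/mol to -1.2 kcal/mol: a move of 0.1 kcal/mol. Over 397 counted pairs, made of 293 reactions of this class, a gap moves by 0.7 kcal/mol in the median where a barrier moves by 0.9 kcal/mol (sizes alone), and by 1.5 kcal/mol or less in eight pairs of ten; among the 225 pairs with a called gap in the gas phase the order is the same in the conductor-like model of acetonitrile for 173, the other way round for 1 and too close to call for 51; the count takes in this pair too. As for a further pair of this class, carry the gap over from the gas phase to the conductor-like model of acetonitrile unchanged and allow 1.5 kcal/mol, which covers eight cases of ten; the barriers themselves move somewhat further: 0.9 kcal/mol in the median against 0.7 kcal/mol, less than twice as far; the 1.5 kcal/mol comes from the spread of the gaps' moves and says nothing of the error of the continuum model. For this pair the gap's move is 0.1 kcal/mol: within the 1.5 kcal/mol that covers eight cases of ten; and the order stands: the lower barrier is the hydrogen member's in the gas phase and in the conductor-like model of acetonitrile.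

How often such an estimate holds was counted on some computed cases of the class; for further cases it may hold less often.

Outside that comparison, on the same geometries, the more reliable ωB97M-V/def2-TZVP gives gas-phase barriers of 34.6 kcal/mol for the trifluoromethyl member and 33.4 kcal/mol for the hydrogen member.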